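All four paths begin from the same two molecules, `c1ccc([N+:6](=[CH2:3])[O-:2])cc1` and `FC(F)(F)[CH:4]=[CH2:8]`. One holds C3, N6 and O2 in a row, with a phenyl ring on N6, a formal positive charge on N6 and a formal negative charge on O2. The other is an alkene whose C4 bears the trifluoromethyl group and whose C8 is a methylene end. Every path joins C3 and O2 to the two alkene carbons, and the product is a ring of five atoms that holds N6 with its phenyl ring. C3-N6 drops to a single bond, and C4-C8 drops to a single bond.

Where do the paths part? One connectivity is drawn as `c1ccc([N+:6](=[CH2:3])[O-:2])cc1.FC(F)(F)[CH:4]=[CH2:8]>>FC(F)(F)[C@@H:4]1[CH2:3][N:6](c2ccccc2)[O:2][CH2:8]1`: C3-C4 and O2-C8 form, and in the ring `FC(F)(F)[C@H:4]1[CH2:8][O:2][N:6](c2ccccc2)[CH2:3]1` the substituted carbon is bonded to C3. The other is drawn as `c1ccc([N+:6](=[CH2:3])[O-:2])cc1.FC(F)(F)[CH:4]=[CH2:8]>>FC(F)(F)[C@@H:4]1[O:2][N:6](c2ccccc2)[CH2:3][CH2:8]1`: C3-C8 and O2-C4 form, and in the ring `FC(F)(F)[C@H]1CCN(c2ccccc2)O1` the substituted carbon is bonded to oxygen. Each connectivity goes by two names, endo and exo. That makes four paths: endo and exo substituted carbon at carbon, endo and exo substituted carbon at oxygen.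

Three questions stand open. How far have the new bonds come at each transition state? How high is each barrier? Does any one path stand apart from the others?

For what comes next, the bond orders are of Wiberg's kind, in the IAO basis and the charges are IAO charges, at B3LYP-D3(BJ)/def2-SVP.

What do the new bonds measure on the carbon connectivity? The calculation has lengths of 2.23 Å for C3-C4 and 2.10 Å for O2-C8 at the transition state of the endo substituted carbon at carbon path. Its exo partner comes to lengths of 2.24 Å for C3-C4 and 2.11 Å for O2-C8 at the transition state of the exo substituted carbon at carbon path. How do the two bonds of each path stand against each other? At the transition state of the endo substituted carbon at carbon path, O2-C8 and C3-C4 are about equally far along, and at the transition state of the exo substituted carbon at carbon path, O2-C8 and C3-C4 are about equally far along.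

On the other connectivity the new bonds are C3-C8 and O2-C4. The optimised structures show lengths of 2.15 Å for C3-C8 and 2.21 Å for O2-C4 at the transition state of the endo substituted carbon at oxygen path, and then lengths of 2.17 Å for C3-C8 and 2.20 Å for O2-C4 at the transition state of the exo substituted carbon at oxygen path.

Where on the way from the two molecules to the ring do these structures stand? The transition state is early in all four paths.

Now the energies: what follows is electronic energy at ωB97M-V/def2-TZVP on geometries from B3LYP-D3(BJ)/def2-SVP in the gas phase, with each barrier counted from the separated molecules, wherever nothing else is named.

How high is each barrier? In rising order of the barrier in electronic energy above the separated molecules at ωB97M-V/def2-TZVP//B3LYP-D3(BJ)/def2-SVP in the gas phase: the endo substituted carbon at carbon path, 5.8 kcal/mol, and the exo substituted carbon at carbon path, 6.0 kcal/mol, and the exo substituted carbon at oxygen path, 6.4 kcal/mol, about the same; the endo substituted carbon at oxygen path, 7.9 kcal/mol. Across the four paths the calculation shows a range of 2.1 kcal/mol between the lowest and the highest value of the barrier in electronic energy above the separated molecules at ωB97M-V/def2-TZVP//B3LYP-D3(BJ)/def2-SVP in the gas phase in the series.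

Take the pair on the carbon connectivity: the barrier in electronic energy above the separated molecules at ωB97M-V/def2-TZVP//B3LYP-D3(BJ)/def2-SVP in the gas phase of the endo substituted carbon at carbon path and that of the exo substituted carbon at carbon path lie 0.2 kcal/mol apart, which counts as about the same. The endo substituted carbon at carbon path and the exo substituted carbon at carbon path lie too close to name a winner.

Next come the paths with oxygen on the substituted carbon. The barrier in electronic energy above the separated molecules at ωB97M-V/def2-TZVP//B3LYP-D3(BJ)/def2-SVP in the gas phase of the endo substituted carbon at carbon path and that of the exo substituted carbon at oxygen path lie 0.6 kcal/mol apart, which counts as about the same. The barrier in electronic energy above the separated molecules at ωB97M-V/def2-TZVP//B3LYP-D3(BJ)/def2-SVP in the gas phase of the endo substituted carbon at oxygen path lies 2.1 kcal/mol above that of the endo substituted carbon at carbon path.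

And the rings themselves, set against the two starting molecules? In rising order of the reaction energy in electronic energy between the separate, relaxed molecules of the two sides at ωB97M-V/def2-TZVP//B3LYP-D3(BJ)/def2-SVP in the gas phase: the exo substituted carbon at oxygen path, -40.8 kcal/mol, and the endo substituted carbon at carbon path, -40.7 kcal/mol, and the exo substituted carbon at carbon path, -40.7 kcal/mol, about the same; the endo substituted carbon at oxygen path, -39.3 kcal/mol.

Which charges do C4 and C8 carry at each transition state? The calculation has C4 with a charge of -0.24 e at the transition state of the endo substituted carbon at carbon path and C8 with a charge of -0.20 e. The exo partner has C4 with a charge of -0.24 e at the transition state of the exo substituted carbon at carbon path and C8 with a charge of -0.20 e. With oxygen on the substituted carbon, the structures show C8 with a charge of -0.29 e at the transition state of the endo substituted carbon at oxygen path and C4 with a charge of -0.15 e. Their exo partner has C8 with a charge of -0.30 e at the transition state of the exo substituted carbon at oxygen path and C4 with a charge of -0.15 e.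

What do the barriers look like at the level used for the geometries? On the carbon connectivity the calculation has a -0.4 kcal/mol barrier in electronic energy above the separated molecules at B3LYP-D3(BJ)/def2-SVP in the gas phase on the endo substituted carbon at carbon path, beside a 0.3 kcal/mol barrier in electronic energy above the separated molecules at B3LYP-D3(BJ)/def2-SVP in the gas phase on the exo substituted carbon at carbon path. On the oxygen connectivity it has a 0.8 kcal/mol barrier in electronic energy above the separated molecules at B3LYP-D3(BJ)/def2-SVP in the gas phase on the endo substituted carbon at oxygen path, beside a 0.4 kcal/mol barrier in electronic energy above the separated molecules at B3LYP-D3(BJ)/def2-SVP in the gas phase on the exo substituted carbon at oxygen path.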